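Two groups flank the reacting atoms: a carbonyl with a methyl group on its carbon at one end of the chain, and at the other end a phenyl ring with a trifluoromethoxy group at its para position. The step as drawn is `C[C:2](=[O:3])[N-:8][N+:4]#[C:7]c1ccc(OC(F)(F)F)cc1>>C[c:2]1[o:3][c:7](-c2ccc(OC(F)(F)F)cc2)[n:4][n:8]1`. As drawn, from left to right, this step is a ring closure of an N-acyl nitrile imine to a 1,3,4-oxadiazole.

In the reactant, C2 is the carbonyl carbon: it bears the methyl group, is double-bonded to O3 and is singly bonded to N8. N8 carries the formal negative charge and is bonded on to N4, which carries the formal positive charge. N4 is triple-bonded to C7, and C7 bears the aryl ring. The atoms O3, C2, N8, N4 and C7 make an open chain, with O3 at one end and C7 at the other. The new bond is C7-O3, which joins those two ends. In the product, drawn with alternating single and double bonds, C2-O3 drops to a single bond, N8-C2 rises to a double bond, and C7-N4 goes from triple to double. O3 now has two carbon neighbours, C2 and C7. The product ring has five members: two carbons, two nitrogens and one oxygen. Neither nitrogen carries a formal charge in the product, and the molecule as a whole is neutral.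

The barriers told here are electronic energies, all at B3LYP-D3(BJ)/def2-SVP; every barrier is taken from the reactant at its lowest located minimum; the geometries are those optimised in the gas phase, and a solvent model enters by single-point energies on them. For this step the calculation gives a barrier of 5.9 kcal/mol in the gas phase and of 6.6 kcal/mol in a conductor-like polarizable continuum model of toluene: the change of medium shifts the barrier by +0.7 kcal/mol. Across the 134 steps counted in this class, the median of the shifts is +0.8 kcal/mol, and +0.3 kcal/mol to +1.0 kcal/mol is the span of eight in ten; this step is one of the counted; it lies within that span. Should a further step of the class come up, its barrier in the gas phase plus 0.8 kcal/mol stands for the one in the conductor-like model of toluene, plus or minus 0.5 kcal/mol, the farthest that the span runs from its median; that margin is on the change of medium alone; more than half of the median shift is margin here (0.5 kcal/mol of 0.8 kcal/mol): the direction carries to a further step, the size much less so. On the present step 5.9 kcal/mol plus 0.8 kcal/mol comes out at 6.7 kcal/mol; the barrier computed in the conductor-like model of toluene is 6.6 kcal/mol, a distance of 0.1 kcal/mol, inside the margin; had nothing been added, 0.7 kcal/mol would lie between the two.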